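The bonds to be made and broken in `OC[C@H:4]([CH2:8][CH:2]=[CH2:9])[CH:3]=[CH2:7]>>OC/[CH:4]=[CH:3]/[CH2:7][CH2:9][CH:2]=[CH2:8]` are two: C9-C7 forms and C8-C4 breaks. Read along the reactant, the six carbons run C9, C2, C8, C4, C3, C7, with a double bond at each end of that chain, C9-C2 and C3-C7, and two saturated carbons, C8 and C4, between them. C9 and C7 are the two methylene ends, and the new bond joins them. The bond that breaks is the middle one of the chain, and each of its two carbons stands next to a double bond. With one bond made and one broken, the double bonds have to shift: C2-C8 rises to a double bond and C4-C3 rises to a double bond, and C9-C2 drops to a single bond and C3-C7 drops to a single bond. Each side as drawn therefore has two carbon-carbon double bonds and no formal charge, and the change is that of a Cope rearrangement. The hydroxymethyl group stands outside the bond changes: it stays on C4, and its oxygen keeps its hydrogen. In the reactant C4 is a stereocentre, with a hydrogen, the hydroxymethyl group, C3 and C8 as its four neighbours. In the product C4 has three neighbours and is a double-bond carbon, so that stereocentre is gone, and the C4-C3 double bond is drawn trans, with the hydroxymethyl group and C7 on opposite sides. The other double bond of the product, C2-C8, has C8 as its terminal methylene, and C7 and C9 are two linked methylene groups between the two double bonds. At the saddle point the reacting atoms are these same six carbons, and in the calculation they form a ring of six atoms in a chair shape.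

Energies are electronic, at B3LYP-D3(BJ)/def2-SVP; the barrier is counted from the minimum at the reactant end of the path; each number in a solvent rests on single points at the gas-phase geometries and is set against the gas phase; 0.5 kcal/mol or less counts as about the same. The calculation gives the step a barrier of 32.8 kcal/mol in the gas phase. Acetonitrile lowers the barrier by 0.1 kcal/mol in the conductor-like model and lowers it by 0.4 kcal/mol in SMD: both count as about the same as in the gas phase. Toluene leaves the barrier unchanged to the tenth of a kcal/mol in the conductor-like model and lowers it by 0.3 kcal/mol in SMD: both count as about the same as in the gas phase. In the conductor-like model the barrier comes out about the same in acetonitrile and in toluene: 0.1 kcal/mol apart. The charges are IAO charges. The labelled atoms are the six carbons C9, C2, C8, C4, C3 and C7 of the chain as drawn, and at them C9-C7 forms, C8-C4 breaks, C2-C8 and C4-C3 rise to double bonds, and C9-C2 and C3-C7 drop to single bonds. Signs aside, the labelled atoms bear about as much charge at the transition state as at the reactant end of the path. Take 100 steps computed alike whose labelled atoms bear about as much charge, signs aside, at the transition state: acetonitrile in the conductor-like model lowers the barrier in 51 of them, leaves it about the same in 33 and raises it in 16; this step is among the 33 with about the same barrier; in SMD acetonitrile leaves this step's barrier about the same.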